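On seeing `O=[CH:7][CH:1]1[CH2:5]C[CH2:2]1` beside `C1CC1` and `[CH2:1]=[C:7]=O`, the forecaster thought of an extrusion in which C1 would be kept from becoming a bare carbene by a hydrogen shift from the neighbouring carbonyl carbon.

What do the drawn structures demand? In the reactant C1 sits in a four-membered ring, bonded to C2, to C5 and to the aldehyde carbon C7, which carries H7. In the products C2 and C5 are bonded to each other in a three-membered ring, and the former H7 sits on C1. So C1-C2 breaks, C1-C5 breaks, C7-H7 breaks, C5-C2 forms and C1-H7 forms.

How high did the forecaster expect the barrier to be? The forecaster reasoned that three sigma bonds would be given up for two sigma bonds and one pi bond. It reasoned that the new small ring would cancel almost all the relief from opening the old one. The hydrogen shift was thought to be costly in itself, since the carbonyl carbon would have no electron-rich partner to drive it. The aldehyde group was expected to help only by letting the carbon-oxygen bond tighten. The forecaster concluded that the barrier should stand well above those of ordinary pericyclic ring openings.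

What did it expect of the transition state? The forecaster reasoned that the products would lie above the reactant, so the transition state should look like them and be late. The hydrogen was expected to be closer to C1 than to C7, with its old bond clearly stretched.

The data set of Grambow, Pattanaik and Green gives the saddle point and the energies at B97-D3/def2-mSVP: electronic energies in the gas phase, each side as the set optimised it, the molecules of a side together as one complex. Ours, at B3LYP-D3(BJ)/def2-SVP on the set's geometries, are the bond orders (Wiberg, IAO basis), the IAO charges and any energy named at that level. The set checked that the motion of the imaginary mode fits the bonds that change, and it reports no path followed down from the saddle point.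

Where is the hydrogen at the saddle point? The optimised structure has C1-H7 measuring 1.88 Å at the transition state, against C1-H7 measuring 1.09 Å in the products' complex. The blind forecast of 1.28 Å for C1-H7 at the transition state came out 0.60 Å too short.

And its old bond? The reactant has C7-H7 measuring 1.12 Å in the reactant, and the saddle point shows C7-H7 measuring 1.16 Å at the transition state. On that distance, the forecast of 1.40 Å for C7-H7 came out 0.24 Å too long.

What of the ring carbons? The geometry there shows C1-C5 measuring 2.51 Å and C1-C2 measuring 2.23 Å, while the closing contact appears as C5-C2 measuring 1.58 Å.

How far has each bond come? Among the carbon-carbon bonds, C1-C5 has made 89% of its change in bond order, C1-C2 has made 76% of its change in bond order, and C5-C2 has made 85% of its change in bond order. For the hydrogen, C7-H7 has made 16% of its change in bond order, and C1-H7 has made 12% of its change in bond order. C5-C2 is further along than C7-H7 at the transition state. The bond to the carbonyl carbon appears as C7-C1 with a bond order of 1.47 at the transition state. Over the set, the several forming and breaking bonds have made 55% of their change in bond order on average. The blind forecast that the transition state would be late does not hold: this is a central transition state.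

How do the energies stand? The calculation gives a reaction energy that comes to 18.5 kcal/mol. The way back has a 66.6 kcal/mol reverse barrier above the products' complex. In the forward direction the saddle point stands as an 85.1 kcal/mol barrier above the reactant. As to its height, the blind forecast of 70.0 kcal/mol for the barrier came out 15.1 kcal/mol too low. A second calculation, at the more reliable ωB97M-V/def2-TZVP//B3LYP-D3(BJ)/def2-SVP, gives this step a forward barrier of 93.6 kcal/mol.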